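`C[C:3](C)=[CH:4][CH2:2][O:5][S@:6](=O)C1CC1>>C[C:3](C)([CH:4]=[CH2:2])[S:6](=O)(C1CC1)=[O:5]`

`C[C:3](C)=[CH:4][CH2:2][O:5][S@@:6](C)=O>>C[C:3](C)([CH:4]=[CH2:2])[S:6](C)(=O)=[O:5]`

As drawn, from left to right, either reaction is a [2,3] rearrangement of an allyl sulfinate to an allyl sulfone.

One group separates the two reactions: the cyclopropyl member has a cyclopropyl ring on S6, and the methyl member has a methyl group in that position. The rest of the two starting molecules is drawn alike. In each allyl sulfinate, S6 holds the varied group, a terminal oxygen and O5, which links it to the allyl chain. That chain begins at the methylene carbon C2, bonded to O5, and continues to C4, which is joined by a double bond to C3. C3 also carries two methyl groups. The bond changes are the same in both members: C3-S6 forms and C2-O5 breaks. C3-C4 drops to a single bond, C4-C2 rises to a double bond, and O5-S6 rises to a double bond. The varied group sits directly on S6, a reacting atom that gains a bond to carbon, and its own bond to S6 stays in place. The products are allyl sulfones, a cyclopropyl sulfone from the cyclopropyl member and a methyl sulfone from the methyl member. In each, S6 holds two oxygens, the varied group and C3, while C3 holds two methyl groups and a vinyl group made up of C4 and C2.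

All barriers here are electronic energies in the gas phase; a barrier means, for both members, the height above the reactant at its lowest located minimum; the energies at both levels rest on the geometries optimised at B3LYP-D3(BJ)/def2-SVP; a gap is called only where it is larger than 1.0 kcal/mol.

At B3LYP-D3(BJ)/def2-SVP one finds a barrier of 32.1 kcal/mol for the cyclopropyl member and of 34.2 kcal/mol for the methyl member: the two lie 2.1 kcal/mol apart, and the cyclopropyl member has the lower barrier.

For the cyclopropyl member the barrier at B3LYP-D3(BJ)/def2-TZVP is 26.5 kcal/mol, for the methyl member it is 27.1 kcal/mol: the two lie 0.6 kcal/mol apart, too close to call.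

The cyclopropyl member's barrier moves by -5.6 kcal/mol from B3LYP-D3(BJ)/def2-SVP to B3LYP-D3(BJ)/def2-TZVP, the methyl member's by -7.1 kcal/mol; with its sign, as the methyl member's barrier less the cyclopropyl member's, the gap reads +2.1 kcal/mol and then +0.6 kcal/mol: a move of 1.5 kcal/mol.

Across 69 counted pairs of 54 reactions in this class, a barrier's move has a median size of 6.5 kcal/mol, a gap's move one of 0.7 kcal/mol, and eight of ten gaps move by no more than 1.1 kcal/mol; 43 of the pairs have a gap that is called at B3LYP-D3(BJ)/def2-SVP: at B3LYP-D3(BJ)/def2-TZVP the order is kept in 33 of these, turned round in none and too close to call in 10; this pair is one of those counted.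

When a further pair of the class is taken up, the estimate of the gap at B3LYP-D3(BJ)/def2-TZVP is the gap at B3LYP-D3(BJ)/def2-SVP, to within 1.1 kcal/mol in eight cases of ten; the barriers themselves move at least twice as far: 6.5 kcal/mol in the median against 0.7 kcal/mol; these numbers are on the change of level alone, not on how true either level is.

This pair's own move of the gap, 1.5 kcal/mol, lies beyond the 1.1 kcal/mol that covers eight cases of ten; the pair's order, called at B3LYP-D3(BJ)/def2-SVP, comes too close to call at B3LYP-D3(BJ)/def2-TZVP.

How often such an estimate holds was counted on some computed cases of the class; for further cases it may hold less often.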